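`Clc1ccc([CH:3]=[N+:4]=[N-:5])cc1.FC(F)[C:8]#[CH:6]>>FC(F)[C:8]1=[CH:6][C@@H:3](c2ccc(Cl)cc2)[N:4]=[N:5]1`

`Clc1ccc([CH:3]=[N+:4]=[N-:5])cc1.N#CC[C:8]#[CH:6]>>N#CC[C:8]1=[CH:6][C@H:3](c2ccc(Cl)cc2)[N:4]=[N:5]1`

The two reactions drawn here belong to one class: read from left to right, each is a 1,3-dipolar cycloaddition of a diazo compound to an alkyne.

Common to the difluoromethyl member and the cyanomethyl member is the diazo compound: a para-chlorophenyl ring stands on C3, which also carries one hydrogen and is doubly bonded to N4. N4 bears the formal positive charge, and N5, at the end of the chain, bears the formal negative charge. Each alkyne is terminal, with a hydrogen on C6 and a substituent on C8. Two bonds form in each reaction, C3-C6 and N5-C8, and no bond breaks. These two new bonds close a five-membered ring of C3, N4, N5, C8 and C6. In that ring C3-N4 drops to a single bond, and the triple bond C6-C8 becomes a double bond. The one difference between the members is the group on C8, an atom that gains a bond to N5. In the difluoromethyl member that group is a carbon with two fluorines and one hydrogen, attached directly to C8. In the cyanomethyl member it is a methylene carbon attached to C8, and the cyano group stands on that methylene. Each product is a neutral ring in which a double bond joins N4 and N5. C3 is a saturated carbon there, holding its hydrogen and the aryl ring, C6 keeps its hydrogen, and the group stays on C8, next to N5.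

For either member a barrier is the height above the separated molecules; the energies in both media rest on the geometries optimised in the gas phase; the kind of energy and the level stay the same throughout: electronic energy, at B3LYP-D3(BJ)/def2-SVP; a gap is called only where it is larger than 1.0 kcal/mol.

The difluoromethyl member's barrier stands at 9.7 kcal/mol and the cyanomethyl member's at 11.1 kcal/mol in the gas phase; the difluoromethyl member's is the lower by 1.4 kcal/mol.

For the difluoromethyl member the barrier in a conductor-like polarizable continuum model of acetonitrile is 10.5 kcal/mol, for the cyanomethyl member it is 12.7 kcal/mol: the two lie 2.2 kcal/mol apart, and the difluoromethyl member has the lower barrier.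

Going from the gas phase to the conductor-like model of acetonitrile, the barrier of the difluoromethyl member moves by +0.8 kcal/mol, that of the cyanomethyl member by +1.6 kcal/mol; the gap, the cyanomethyl member's barrier less the difluoromethyl member's, goes from +1.4 kcal/mol to +2.2 kcal/mol: a move of 0.8 kcal/mol.

Over 326 counted pairs, made of 312 reactions of this class, a single barrier moves by a median of 1.5 kcal/mol, the gap of a pair by a median of 0.6 kcal/mol, signs left aside; eight of ten gaps keep within 1.4 kcal/mol; among the 225 pairs with a called gap in the gas phase the order is the same in the conductor-like model of acetonitrile for 203, the other way round for 1 and too close to call for 21; this pair is among those counted.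

When a further pair of the class is taken up, the gap in the conductor-like model of acetonitrile is usually found within 1.4 kcal/mol of the gap in the gas phase; a barrier by itself moves by 1.5 kcal/mol in the median, at least twice as far as a gap (0.6 kcal/mol); the 1.4 kcal/mol comes from the spread of the gaps' moves and holds nothing of the error of the continuum model.

The gap of this pair moves by 0.8 kcal/mol, which lies within the 1.4 kcal/mol of eight in ten; the difluoromethyl member has the lower barrier in the gas phase and in the conductor-like model of acetonitrile alike: the order holds.

How often such an estimate holds was counted on some computed cases of the class; for further cases it may hold less often.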